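How far along its path does the saddle point of this step lie, and where does that stand among the steps of its class?

At the reactant end of the path, before any bond has started to change, the molecules are those on the left of this reaction: `Cl[C:12]1=[CH:4][CH2:13][CH2:11][CH:2]=[CH:10]1.N#C/[CH:9]=[CH:6]\C#N>>Cl[c:12]1[cH:4][cH:13][cH:11][cH:2][cH:10]1.N#C[CH2:9][CH2:6]C#N`. As drawn, from left to right, this step is a transfer of two hydrogens from a dihydroarene to an alkene, drawn as one step.

The dihydroarene is `Cl[C:12]1=[CH:4][CH2:13][CH2:11][CH:2]=[CH:10]1`, a ring of six carbons. C12-C4 and C2-C10 are its two double bonds, and the single bond C10-C12 joins them into a diene. C13 and C11 are the two saturated ring carbons, bonded to each other, and each carries two hydrogens as drawn. H13 on C13 and H11 on C11 are the hydrogens that move. One hydrogen remains on each of these two carbons. Neither C13 nor C11 bears the chlorine, which stands on C12, a carbon of the diene. The ring neighbours of the two saturated carbons are C4 and C2, each a diene carbon with one hydrogen. C12 lies two ring bonds from C13 and three from C11.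

The alkene is `N#C/[CH:9]=[CH:6]\C#N`. Its carbons C9 and C6 are joined by the double bond, and each bears one hydrogen and one cyano group, so the cyano groups stand directly on the two carbons that receive hydrogen. The two cyano groups are drawn cis across that double bond.

Two bonds form, H13-C9 and H11-C6, and two bonds break, H13-C13 and C11-H11. H13 thus passes from C13 to C9, and H11 passes from C11 to C6, in the same step. C9-C6 drops to a single bond, which gives `N#C[CH2:9][CH2:6]C#N`, where C9 and C6 are methylene carbons, each with its cyano group. The ring becomes the benzene ring of `Cl[c:12]1[cH:4][cH:13][cH:11][cH:2][cH:10]1`. C13-C11, C13-C4, C11-C2 and C10-C12, all drawn single in the reactant, gain double-bond character, while C2-C10 and C12-C4, drawn double, give up part of theirs. The carbon-chlorine bond is drawn the same on both sides, and so are the cyano groups.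

How far a bond has come means the share that it has made of its change in Wiberg bond order between the path's two ends; energies are electronic, at B3LYP-D3(BJ)/def2-SVP, in the gas phase, counted from the complex of the two partners. 30.1 kcal/mol is the barrier, -37.6 kcal/mol the reaction energy. The saddle point in numbers: H13-C9 1.47 Å (bond order 0.37), H11-C6 1.50 Å (bond order 0.34), H13-C13 1.30 Å (bond order 0.54) and C11-H11 1.28 Å (bond order 0.56). 40%: so far, on the mean, the four forming and breaking bonds have come at the saddle point; over 33 steps of the class, computed alike, the median is 40%, and the middle eight tenths run from 39% to 41%: this step lies at that median. Up to a reaction energy of -39.0 kcal/mol, their median, these steps make up the more downhill half, with saddle points at a median of 40%; the other half at 41%: within a point of each other: in this class the two halves do not part; this step is of the less downhill half. Beside two other classes computed alike, from the most downhill on, each with its median reaction energy and the median of how far the bonds have come at its saddle points: this step's own class, 33 steps: -39.0 kcal/mol, 40%; 59 steps of the kind a 1,3-shift of boron from carbon to oxygen in an alpha-boryl ketone: -13.4 kcal/mol, 52%; 90 steps of the kind a 1,3-shift of a silyl group from nitrogen to oxygen: +4.7 kcal/mol, 50%. Eight of ten or more of the steps of this step's class keep within one point of its median; allow for as much on a next step of the class. On the same geometries the more reliable ωB97M-V/def2-TZVP gives this step a barrier of 38.3 kcal/mol.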